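The first reaction, as drawn: `[H]/N=C\[C:8](O)=[C:2](\[CH:3]=C)[NH2:6]>>[H]/N=C\[C:8](O)([CH:3]=C)[C-:2]=[NH2+:6]`. The second reaction, as drawn: `CC1O[C:12](C)(C)[C:11]1(O)[OH:1]>>CC(O[CH:12](C)C)[C:11](O)=[O:1]`. How close together lie the barrier of the vinyl shift along a carbon chain and the barrier of the ring opening with its moving hydrogen, in electronic energy and in free energy?

Begin with the first reaction. Its reactant is an open chain of five carbon atoms with a nitrogen at one end, and no ring anywhere. That nitrogen carries one hydrogen and is double-bonded to the end carbon; this is an imine group. The opposite end of the chain is a vinyl group, whose inner carbon is C3. Between these two groups lie C8 and C2, joined by a double bond. C8 bears a hydroxyl group and the imine carbon. C2 bears an amino group, with N6 as its nitrogen, and the vinyl group. Double and single bonds alternate along the whole chain, from the imine nitrogen to the vinyl end.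

The drawing moves the vinyl group from one carbon of the central double bond to the other. C8-C3 forms and C2-C3 breaks, one new bond and one lost. C2-N6 rises to a double bond, and C8-C2 drops to a single bond. The vinyl group travels whole, its own double bond untouched, and every hydrogen in the molecule stays on the atom that holds it at the start. At the transition state three of the four named atoms form a ring, and a bond that changes lies outside it.

What stands at the end is new in two ways. C8 now has four single bonds, to the hydroxyl oxygen, the imine carbon, the vinyl carbon C3 and C2. C2 has two neighbours, C8 and N6, no hydrogen, and a negative formal charge. N6 keeps its two hydrogens and takes a positive formal charge. The product is neutral overall, with its two opposite charges on neighbouring atoms, and it is still free of rings. The imine group stands on C8 on both sides of the arrow.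

Turn to the second reaction. Its reactant holds a ring of four atoms, three carbons and one oxygen. The ring oxygen is bonded to C12 on one side and, on the other, to a ring carbon that bears a methyl group and one hydrogen. That ring carbon is bonded to C11, and C11 is bonded to C12, which completes the ring. C12 bears two methyl groups. C11 bears two hydroxyl groups, and one of these holds O1 with its hydrogen H1. The molecule has no double bond at all: every atom is joined by single bonds.

C12-C11 breaks, and that opens the ring. O1-H1 breaks and C12-H1 forms, which carries H1 from the oxygen on C11 across to C12. C11-O1 rises to a double bond. One bond forms and two break in this reaction, and at the transition state the reacting atoms form a ring of four atoms, a different ring from the one drawn in the reactant.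

At the end no ring is left. C11, O1 and the other hydroxyl group make a carboxylic acid group, with O1 as its carbonyl oxygen. The acid group sits on the former ring carbon with the methyl group and the hydrogen. That carbon still holds the former ring oxygen, which keeps both of its carbon neighbours and is now an ether oxygen. C12 stands on the other side of that oxygen with its two methyl groups and the former H1: an isopropyl group. Neither side of the arrow shows a formal charge.

Now the two drawings next to each other. Each is a rearrangement: the product has the same atoms as the reactant, and each reactant is one neutral molecule. In each a carbon-carbon bond breaks, and in each a bond from carbon to a neighbouring heteroatom rises to a double bond, to nitrogen in one case and to oxygen in the other.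

The differences are plain too. The first reaction starts from an open chain with three double bonds; the second starts from a ring with none. The new bond of the first joins carbon to carbon, that of the second joins carbon to hydrogen. A whole vinyl group moves in the first, a lone hydrogen in the second. The first ends with formal charges on two neighbouring atoms, the second with none. The first has eight heavy atoms, with two nitrogens and one oxygen; the second has nine, with three oxygens and no nitrogen.

Read across both arrows, in the second reaction a hydrogen is among the atoms whose bonds form or break, in the first reaction none is; both start from one molecule and end as one; the two are paired because their electronic barriers lie within 5.0 kcal/mol, their heavy atoms within three, they share no molecule and are not of one class.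

The level is ωB97M-V/def2-TZVP on geometries from B3LYP-D3(BJ)/def2-SVP in the gas phase throughout; each barrier is counted from the minimum at the reactant end of the path. Zero-point and thermal terms come from a frequency calculation at B3LYP-D3(BJ)/def2-SVP, at 298.15 K.

The barrier of the first reaction, kind by kind, in kcal/mol: 67.5 (electronic energy), 64.8 (with zero-point energy), 64.9 (enthalpy), 64.8 (free energy, harmonic, 1 atm), 64.8 (free energy, low modes after Grimme, 1 M).

From electronic energy to free energy, the second reaction's barrier in kcal/mol reads 67.7 (electronic energy), 63.9 (zero-point energy added), 63.7 (enthalpy), 63.8 (free energy, harmonic, 1 atm), 63.8 (free energy, low modes after Grimme, 1 M).

From 1 atm to 1 M neither free-energy barrier moves: in each reaction one species becomes one saddle point. Apart from the standard state, the last step moves the first reaction's barrier by 0.0 and the second's by 0.0 kcal/mol: the low modes' treatment after Grimme.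

The two barriers lie within 1.0 kcal/mol of each other at both ends of the series, in electronic energy and in free energy (low modes after Grimme, 1 M). Zero-point energy changes the first reaction's barrier less the second's by +1.1, the step to enthalpy by +0.3, the step to free energy by -0.2 and the last step by 0.0 kcal/mol: +1.2 kcal/mol in all, from -0.2 kcal/mol in electronic energy to +1.0 kcal/mol in free energy (low modes after Grimme, 1 M); a plus raises the first reaction's barrier against the second's. The largest of the four parts is that of zero-point energy; that step leads in 74 of every 100 pairs of this kind (a hydrogen at the changing bonds in one reaction alone; both from one molecule to one) drawn as this one is, computed alike, in which one step leads at all. Zero-point energy shifts the second reaction's barrier by -3.8 and the first reaction's by -2.7 kcal/mol; 1.1 kcal/mol lies between the two steps, and the lower one is the second reaction's.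

O1-H1, the bond that breaks at the oxygen in the second reaction, sits in one of the two hydroxyl groups on the ring carbon C11. The first reaction has eight modes above 2,500 cm-1 in the reactant and eight at the saddle point; the second has twelve and eleven; in both the first count equals the number of bonds to hydrogen atoms; O1-H1, the one bond to hydrogen that breaks in the second reaction, stands beside one such mode that is missing at its saddle point; the first reaction has no bond to hydrogen that breaks and keeps every such mode.

Across the two drawings, the hydrogens sit on carbon, nitrogen and oxygen in the first reaction and on carbon and oxygen in the second. Of the two zero-point steps the modes above 2,500 cm-1 give +0.1 in the first reaction and -5.7 kcal/mol in the second, 5.8 kcal/mol apart, the lower in the second reaction; all other modes together give -2.8 in the first and +1.9 kcal/mol in the second.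

The vinyl shift and the ring opening with its moving hydrogen are the pair at hand here. The zero-point step is the lower where a hydrogen is among the atoms whose bonds form or break, as in 79 of 100 pairs of this kind; here every pair of the kind is counted, whichever step leads, and only the two zero-point steps are compared.

The modes above 2,500 cm-1 are the stretches of the bonds to hydrogen; in the second reaction the hydrogen whose bond breaks has no such stretch at the saddle point, and that stretch's zero-point energy comes off the barrier; all other modes together take back 4.7 kcal/mol of the 5.8 kcal/mol that the modes above 2,500 cm-1 put between the two zero-point steps.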